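What is the barrier of the step `C=C/C=C/[c:2]1o[cH:5][cH:4][cH:7]1.c1coc(C[CH:1]=[O:3])n1>>C=C/C=C/[C@@:2]12O[C@@H:5]([CH:4]=[CH:7]1)[O:3][C@H:1]2Cc1ncco1`, and on which choices does its number depend?

In the furan `C=C/C=C/[c:2]1[cH:7][cH:4][cH:5]o1`, C2 carries the dienyl chain and stands next to the ring oxygen. C5, which bears hydrogen, stands on the other side of that oxygen, and C4 and C7 are the two remaining ring carbons. In `[O:3]=[CH:1]Cc1ncco1`, C1 is the aldehyde carbon, double-bonded to O3 and attached to a methylene group that carries the oxazole ring. Two bonds form, C2-C1 and C5-O3. C1-O3 drops to a single bond, C2-C7 and C4-C5 drop to single bonds, and C7-C4 rises to a double bond. At the saddle point the reacting atoms form a ring of six atoms, in the endo arrangement.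

As drawn, from left to right, this step is a hetero-Diels-Alder reaction of a diene with a heterodienophile.

The forecaster reasoned that the furan would have to give up its aromatic stabilization. It reasoned that the aldehyde would be a poor two-atom partner, with a strong and polar pi bond. The dienyl chain was thought to lose part of its conjugation once C2 became tetrahedral. Those costs should show up in the barrier. The forecaster argued that the two new bonds would have to pay for the lost pi bonds and the lost aromatic stabilization; it expected the balance to fall on the side of the product.

For the answer itself, what follows is electronic energy at ωB97M-V/def2-TZVP on geometries from B3LYP-D3(BJ)/def2-SVP in the gas phase, with each barrier counted from the separated molecules, wherever nothing else is named. The calculation finds a barrier of 21.2 kcal/mol in electronic energy above the separated molecules at ωB97M-V/def2-TZVP//B3LYP-D3(BJ)/def2-SVP in the gas phase. The blind forecast of 30.0 kcal/mol for the barrier in electronic energy above the separated molecules at ωB97M-V/def2-TZVP//B3LYP-D3(BJ)/def2-SVP in the gas phase came out 8.8 kcal/mol too high.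

The partners also form a complex at the reactant end of the path, and that minimum is a second place to start the count. The same saddle point then carries a barrier of 29.0 kcal/mol in electronic energy above the complex of the two partners at ωB97M-V/def2-TZVP//B3LYP-D3(BJ)/def2-SVP in the gas phase. How far apart do the two zeros lie? Counted from the complex of the two partners the barrier in electronic energy at B3LYP-D3(BJ)/def2-SVP in the gas phase is 9.6 kcal/mol higher than counted from the separated molecules. The depth of the complex is no sharp number here: in a double-zeta basis close partners borrow each other's basis functions, and that lowers both the complex and the transition state by a few kcal/mol against the separated molecules.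

Next comes the method, with the geometries kept. On the geometries optimised at B3LYP-D3(BJ)/def2-SVP, the saddle point's and those of the minima on both sides, the barrier in electronic energy above the separated molecules in the gas phase comes to 22.2 kcal/mol at B3LYP-D3(BJ)/def2-SVP, 26.0 kcal/mol at B3LYP-D3(BJ)/def2-TZVP, 18.0 kcal/mol at PBE0-D3(BJ)/def2-SVP and 21.2 kcal/mol at ωB97M-V/def2-TZVP. Taken one at a time, going from B3LYP-D3(BJ)/def2-SVP to B3LYP-D3(BJ)/def2-TZVP//B3LYP-D3(BJ)/def2-SVP, in electronic energy in the gas phase, raises the barrier, counted from the separated molecules, by 3.8 kcal/mol. On the same footing, going from B3LYP-D3(BJ)/def2-SVP to PBE0-D3(BJ)/def2-SVP//B3LYP-D3(BJ)/def2-SVP, in electronic energy in the gas phase, lowers the barrier, counted from the separated molecules, by 4.2 kcal/mol.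

Last comes where the step leads. The path ends with a reaction energy of 18.5 kcal/mol in electronic energy between the minima at the two ends of the path at B3LYP-D3(BJ)/def2-SVP in the gas phase. The step also has a reaction energy of 9.7 kcal/mol in electronic energy between the minima at the two ends of the path at ωB97M-V/def2-TZVP//B3LYP-D3(BJ)/def2-SVP in the gas phase. The calculation adds a reaction energy of 1.9 kcal/mol in electronic energy between the separate, relaxed molecules of the two sides at ωB97M-V/def2-TZVP//B3LYP-D3(BJ)/def2-SVP in the gas phase. The blind forecast of -4.0 kcal/mol for the reaction energy in electronic energy between the separate, relaxed molecules of the two sides at ωB97M-V/def2-TZVP//B3LYP-D3(BJ)/def2-SVP in the gas phase came out 5.9 kcal/mol too low.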